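`COC(=O)C[C:1]#[N+:5][S-:9].c1cncc([C:4]#[CH:7])c1>>COC(=O)C[c:1]1[n:5][s:9][cH:7][c:4]1-c1cccnc1`

`COC(=O)C[C:1]#[N+:5][S-:9].FC(F)(F)[C:4]#[CH:7]>>COC(=O)C[c:1]1[n:5][s:9][cH:7][c:4]1C(F)(F)F`

One class holds both reactions shown: taken from left to right as drawn, either one is a 1,3-dipolar cycloaddition of a nitrile sulfide to an alkyne.

The 3-pyridyl member and the trifluoromethyl member have the same molecule on the left-hand side: a chain of C1, N5 and S9, with C1 triple-bonded to N5, a formal positive charge on N5 and a formal negative charge on S9. C1 carries a methylene carbon, and that carbon carries the methyl ester group. The other molecule on the left-hand side of each member is a terminal alkyne, with C4 triple-bonded to C7 and a hydrogen on C7. The right-hand side of each member is a single molecule with a five-membered ring, made of C1, N5, S9, C7 and C4. The ring has two bonds that the left-hand side lacks: C1-C4 forms and S9-C7 forms. No bond between labelled atoms is gone, but C1-N5 and C4-C7 are triple bonds only on the left-hand side; on the right-hand side both are ring bonds. The formal charges on N5 and S9 are absent from the right-hand side. The one group that is changed sits on C4 on both sides: a 3-pyridyl group in the 3-pyridyl member, a trifluoromethyl group in the trifluoromethyl member. C4 is itself an atom whose bonds change. In the ring it stands between C1 and C7.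

Lower means more negative or less positive, and a lower member is named only where the two differ by more than 1.0 kcal/mol; only the kind of energy changes; level and medium stay B3LYP-D3(BJ)/def2-SVP and the gas phase; a reaction energy is, for both members, the difference between the separate, relaxed molecules of the two sides, left-hand side subtracted from right-hand side; structures are not part of the comparison: reactants and products are those of B3LYP-D3(BJ)/def2-SVP, and so are the harmonic frequencies; free energy is meant at 298.15 K, with each molecule as an ideal gas at 1 atm; both reactions join two molecules into one; the entropy lost with the free motion of two molecules enters only the free energy, with a plus sign. For the reaction energy in electronic energy the calculation returns -83.9 kcal/mol for the 3-pyridyl member and -90.5 kcal/mol for the trifluoromethyl member, so that the trifluoromethyl member lies 6.6 kcal/mol lower. In free energy, -64.4 kcal/mol is computed as the reaction energy of the 3-pyridyl member, -72.0 kcal/mol as that of the trifluoromethyl member, so that the trifluoromethyl member lies 7.6 kcal/mol lower. On paper, the trifluoromethyl member's reaction forwards and the 3-pyridyl member's backwards add up to an exchange, whose energy is the trifluoromethyl member's reaction energy less the 3-pyridyl member's. As the kind of energy changes, the 3-pyridyl member's reaction energy shifts by +19.5 kcal/mol, the trifluoromethyl member's by +18.5 kcal/mol; the difference between the two changes by 1.0 kcal/mol, from -6.6 kcal/mol to -7.6 kcal/mol. From 281 reactions of this class 363 pairs were formed and counted: by size, reaction energies shift by 16.9 kcal/mol in the median and differences change by 0.3 kcal/mol; eight in ten differences change by no more than 0.8 kcal/mol; ranking is possible in electronic energy for 186 pairs: in free energy the ranking comes out the same in 170, opposite in none, too close to call in 16; this pair was itself counted. If a further pair from the class is to be judged, the difference in free energy can be put equal to the one in electronic energy, a rule that is off by 0.8 kcal/mol or less eight times out of ten; the lower member stays the lower in 170 of 186 pairs that can be ranked; single reaction energies are shifted at least twice as much, 16.9 kcal/mol against 0.3 kcal/mol in the median; whether the harmonic treatment is right in itself, these counts do not say. In this pair the difference changes by 1.0 kcal/mol, outside the rule's 0.8 kcal/mol; the trifluoromethyl member stays the lower member, in electronic energy and in free energy.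

How often such an estimate holds was counted on some computed cases of the class; for further cases it may hold less often.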